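`C[C@H:4]1[CH2:9][C:3](C2CC2)=[N:5]1`

What does this molecule do in this step, and what barrier stands in its way?

Read the groups off the drawing: a methyl group sits on C4, a cyclopropyl group sits on C3, and the step as drawn is `C[C@H:4]1[CH2:9][C:3](C2CC2)=[N:5]1>>C/[CH:4]=[N:5]\[C:3](C1CC1)=[CH2:9]`.

The step drawn here, read from left to right, is a four-electron ring opening of a 1-azetine.

The reactant, `C[C@H:4]1[CH2:9][C:3](C2CC2)=[N:5]1`, is a four-membered ring of three carbons and one nitrogen. Going round it, C4 is bonded to C9, C9 to C3, C3 to N5 and N5 to C4. The one double bond of the ring is C3-N5. C4 is a stereocentre as drawn: it carries the methyl group and one hydrogen, and its two ring bonds run to C9 and N5. C9 is a methylene carbon with two hydrogens, set between C4 and C3. C3 carries the cyclopropyl group and no hydrogen. N5 carries neither a hydrogen nor a group beyond the ring. No atom has a formal charge.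

Now compare the two sides of the drawing, bond by bond. One bond breaks and none forms: C9-C4 breaks. The other three bonds of the ring change their order. C9-C3 rises to a double bond. N5-C4 rises to a double bond. C3-N5 drops to a single bond.

The product, `[CH2:9]=[C:3](/[N:5]=[CH:4]\C)C1CC1`, is an open chain running C4, N5, C3, C9, with its two double bonds at the ends of that run; C9 is now a terminal methylene, and C4 is no longer a stereocentre. The methyl group stays on C4 and the cyclopropyl group stays on C3.

B3LYP-D3(BJ)/def2-SVP, gas phase, for energies, geometries and harmonic frequencies alike; in this class one molecule passes through the saddle point, and both barriers count from the reactant at its lowest located minimum.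

The energy that vibrations keep at absolute zero, the zero-point energy, differs between starting point and saddle point: that difference is added.

The barrier goes from 37.7 kcal/mol in electronic energy to 36.0 kcal/mol with zero-point energy: by -1.7 kcal/mol.

329 reactions counted for the class: a median correction of -1.8 kcal/mol, four in five between -2.1 kcal/mol and -1.5 kcal/mol.

For a further reaction of the class: its electronic barrier less 1.8 kcal/mol, margin 0.3 kcal/mol: enough in at least four of five counted reactions.

Here: 37.7 kcal/mol less 1.8 kcal/mol leaves 35.9 kcal/mol, against 36.0 kcal/mol computed: 0.1 kcal/mol apart, inside the margin.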